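`FC(F)(F)/[CH:4]=[CH:3]/[CH:5]=[CH2:7].CN1C(=O)[CH:9]=[CH:6]C1=O>>CN1C(=O)[C@H:9]2[CH2:7][CH:5]=[CH:3][C@H:4](C(F)(F)F)[C@H:6]2C1=O`

`O=[N+]([O-])/[CH:4]=[CH:3]/[CH:5]=[CH2:7].CN1C(=O)[CH:9]=[CH:6]C1=O>>CN1C(=O)[C@@H:9]2[CH2:7][CH:5]=[CH:3][C@@H:4]([N+](=O)[O-])[C@@H:6]2C1=O`

Taken from left to right as drawn, the one reaction is a Diels-Alder reaction and so is the other.

The trifluoromethyl member and the nitro member have the same second molecule on the left-hand side: a five-membered ring of one nitrogen and four carbons, with a methyl group on the nitrogen, two carbonyl groups, and a double bond C9-C6 between the two ring carbons that carry no oxygen. The other molecule on the left-hand side of each member is an open chain of four carbons, C7, C5, C3 and C4, with double bonds C7-C5 and C3-C4 and a single bond C5-C3; C7 is a methylene end. The right-hand side of each member is one molecule with two rings: the five-membered ring and a new six-membered ring of C7, C5, C3, C4, C6 and C9, the two rings sharing C9-C6. Two bonds form in both members, C7-C9 and C4-C6. C7-C5 drops to a single bond, C3-C4 drops to a single bond, C9-C6 drops to a single bond, and C5-C3 rises to a double bond. The one group that changes stands on C4: a trifluoromethyl group, bound through its carbon, in the trifluoromethyl member, and a nitro group, bound through its nitrogen, in the nitro member. On the left-hand side this group sits directly on an atom whose bonds change, the doubly bonded end C4 of the chain. On the right-hand side it sits on the same atom, now a ring carbon that holds the new bond C4-C6 and is bonded to C3 of the new double bond.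

A difference of 1.0 kcal/mol or less is too close to call; above that, the lower reaction energy is the more negative or less positive one; only the level changes; the reaction energies stay electronic and in the gas phase; for both members the reaction energy is taken between the separate, relaxed molecules of the two sides, right-hand side less left-hand side; structures are not part of the comparison: reactants and products are those optimised at B3LYP-D3(BJ)/def2-SVP for both levels.

Taken at B3LYP-D3(BJ)/def2-SVP, the reaction energy is -51.7 kcal/mol in the trifluoromethyl member's case and -50.1 kcal/mol in the nitro member's, so that the trifluoromethyl member lies 1.6 kcal/mol lower.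

The reaction energies at B3LYP-D3(BJ)/def2-TZVP are -41.9 kcal/mol (the trifluoromethyl member) and -41.1 kcal/mol (the nitro member); with a difference of 0.8 kcal/mol no lower member is named.

Run the nitro member's reaction forwards and the trifluoromethyl member's backwards, on paper: the energy of that exchange is the nitro member's reaction energy less the trifluoromethyl member's.

The trifluoromethyl member's reaction energy shifts by +9.8 kcal/mol between B3LYP-D3(BJ)/def2-SVP and B3LYP-D3(BJ)/def2-TZVP; the nitro member's shifts by +9.0 kcal/mol; the difference reads +1.6 kcal/mol at B3LYP-D3(BJ)/def2-SVP and +0.8 kcal/mol at B3LYP-D3(BJ)/def2-TZVP and so changes by 0.8 kcal/mol.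

In this class, where 3,580 pairs of 3,825 reactions are counted, a reaction energy shifts by 7.7 kcal/mol in the median, a difference by 0.4 kcal/mol (sizes only); eight in ten differences change by 0.9 kcal/mol at most; 2,304 pairs can be ranked at B3LYP-D3(BJ)/def2-SVP, and at B3LYP-D3(BJ)/def2-TZVP the ranking is unchanged in 2,049, reversed in 27 and lost, as too close, in 228; that count includes this pair.

In the case of one more pair from this class, take the difference as it stands at B3LYP-D3(BJ)/def2-SVP and use that value at B3LYP-D3(BJ)/def2-TZVP: eight pairs out of ten stay within 0.9 kcal/mol; in 2,049 of the 2,304 ranked pairs the lower member stays the same; single reaction energies are shifted at least twice as much, 7.7 kcal/mol against 0.4 kcal/mol in the median; the counts compare one setting with the other and give no verdict on either level.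

In this pair the difference changes by 0.8 kcal/mol, within the rule's 0.9 kcal/mol; at B3LYP-D3(BJ)/def2-SVP the lower reaction energy belongs to the trifluoromethyl member; at B3LYP-D3(BJ)/def2-TZVP the call is too close.

How often such an estimate holds was counted on some computed cases of the class; for further cases it may hold less often.

B3LYP-D3(BJ)/def2-TZVP puts the reaction energies too high: on the same geometries ωB97M-V/def2-TZVP gives -51.9 kcal/mol for the trifluoromethyl member and -51.4 kcal/mol for the nitro member.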